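In `Br[c:1]1[cH:3][cH:2]o[cH:6]1.O=C(C(F)(F)F)[CH:8]=[CH2:4]>>O=C(C(F)(F)F)[C@@H:8]1[C@@H:6]2O[C@@H:2]([CH:3]=[C:1]2Br)[CH2:4]1` two bonds have to be made, C2-C4 and C6-C8, and no bond is broken outright. The step drawn here, read from left to right, is a Diels-Alder reaction. The diene is a furan bearing bromine: in its ring the oxygen joins C2 and C6, C3 links C2 to C1, and C1 is bonded to C6. C2 and C6, the two carbons bonded to oxygen, are the termini of the diene; C1 bears the bromine, and C2, C3 and C6 bear one hydrogen each. The dienophile is trifluoromethyl vinyl ketone: its double bond joins C4, a methylene end, to C8, which bears one hydrogen and the trifluoroacetyl group. C6, the terminus bonded to C1, meets C8. In the same step C2-C3 and C1-C6 drop to single bonds, C3-C1 rises to a double bond, and C4-C8 drops to a single bond. At the saddle point the reacting atoms form a ring of six atoms; its shape is exo, with the carbonyl group on C8 s-cis. New in the product is the carbocycle C2, C3, C1, C6, C8, C4, spanned by the oxygen between C2 and C6; C2, C6 and C8 are now saturated carbons, C8 with the trifluoroacetyl group, and C4 is a methylene group. Both barriers count from the separated molecules, at B3LYP-D3(BJ)/def2-SVP, with geometries and harmonic frequencies of that level, as ideal gases at 298.15 K and 1 atm each; in this class two molecules meet at the saddle point. Three terms lead from the electronic barrier to the free energy of activation: zero-point energy, thermal enthalpy, and minus the temperature times the entropy, each as a change. A correction of +14.6 kcal/mol leads from this step's barrier of 9.6 kcal/mol in electronic energy to 24.2 kcal/mol in free energy. At the saddle point the two partners travel and tumble as one body; the free motion that is lost shows in the entropy term, +13.8 kcal/mol by itself. 3,917 steps of the class are counted: their median correction is +15.0 kcal/mol, and four of five run from +14.2 kcal/mol to +15.8 kcal/mol; this step's correction lies inside that range. Adding 15.0 kcal/mol to the electronic barrier of each of these steps gave the one in free energy to within 0.8 kcal/mol in at least four cases in five: the margin to keep. Tried on this step: 9.6 kcal/mol and 15.0 kcal/mol add up to 24.6 kcal/mol; the calculation gives 24.2 kcal/mol: 0.4 kcal/mol off, inside the margin.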